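`C/[CH:3]=[N:6]/O.N#[C:2][O:9]N`

Bonds N6-C2 and C3-O9 have to be made and O9-C2 has to be broken in `C/[CH:3]=[N:6]/O.N#[C:2][O:9]N>>C[CH:3]([N:6](O)[C:2]#N)[O:9]N`: what happens at each reacting atom, how is the barrier of this step corrected, and what margin does a further step of its class take? This step is classed by the bonds that change in it: a carbon-nitrogen bond forms, a carbon-oxygen bond forms, a carbon-oxygen bond breaks and a carbon-nitrogen double bond becomes a single bond; the other members are steps that start from two molecules, taken from a public data set and computed anew, that share this pattern. In the steps of one class the same bonds change and the same ones share an atom; the members have at most 10 non-hydrogen atoms.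

One molecule, `C/[CH:3]=[N:6]/O`, is the oxime of acetaldehyde. Its carbon C3 bears a methyl group and one hydrogen, its nitrogen N6 bears a hydroxyl group, and a double bond joins C3 to N6. The other molecule, `N#[C:2][O:9]N`, is a hydroxylamine whose oxygen O9 bears a cyano group: O9 is joined on one side to an amino group and on the other to C2, the carbon of the cyano group. N6-C2 forms and O9-C2 breaks in the same step, and C2 changes partner from O9 to N6. C3-O9 forms, and C3-N6 drops to a single bond. At the saddle point the reacting atoms form a ring of four atoms, running N6, C2, O9, C3. The product `C[CH:3]([O:9]N)[N:6](O)[C:2]#N` is new in two bonds: N6 now bears the cyano group beside its hydroxyl group, and C3 now bears the aminooxy group beside its methyl group and hydrogen.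

One level throughout, B3LYP-D3(BJ)/def2-SVP, geometries and harmonic frequencies included; 298.15 K, ideal gases at 1 atm each; in this class two molecules meet at the saddle point; each barrier is taken from the separated molecules. A free energy of activation holds more than the electronic barrier: the changes in zero-point energy and thermal enthalpy, and the entropy change times minus the temperature. The electronic barrier of this step, 40.5 kcal/mol, becomes 53.5 kcal/mol in free energy: the correction amounts to +13.0 kcal/mol. At the saddle point the two partners travel and tumble as one body; the free motion that is lost shows in the entropy term, +13.0 kcal/mol by itself. 65 steps of the class are counted: their median correction is +12.3 kcal/mol, and four of five run from +10.7 kcal/mol to +14.0 kcal/mol; this step's correction lies inside that range. An estimate for a further step of the class: its electronic barrier and 12.3 kcal/mol on top, give or take 1.7 kcal/mol; at least four counted steps in five bear that out. For this step the sum is 52.8 kcal/mol, the computed barrier 53.5 kcal/mol: a gap of 0.7 kcal/mol, inside the margin. With the geometries unchanged, a better level, ωB97M-V/def2-TZVP, gives this step an electronic barrier of 47.9 kcal/mol.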